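I start with what is drawn. The first molecule is `FC(F)(F)[C:9]([CH:4]=[CH2:7])=[O:8]`. C9 carries the trifluoromethyl group and the oxygen O8, and next to C9 sits the vinyl unit made of C4 and C7. The second molecule is `C1C[CH:3]=[CH:1]1`, a ring of four carbons whose double bond joins C1 and C3. The product is `FC(F)(F)[C:9]1=[CH:4][CH2:7][C@@H:1]2CC[C@@H:3]2[O:8]1`.

I go through the bonds. C7-C1 forms. O8-C3 forms. C4-C9 rises to a double bond. C7-C4 drops to a single bond, C9-O8 drops to a single bond, and C1-C3 drops to a single bond. At the transition state the reacting atoms form a ring of six, and its shape is exo.

How high should the climb be? The forecaster reasoned that the trifluoromethyl group pulls electron density out of the enone and makes it a good acceptor. It reasoned that the four-membered ring makes its double bond a more willing donor than that of an acyclic alkene. From this pairing the barrier was expected to be moderate.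

And the energy of the whole step? The forecaster argued that two pi bonds are traded for two sigma bonds, and it thought that giving up the carbonyl pi bond for an enol ether double bond would cost some of the gain. The step was expected to run clearly downhill.

Now I need energies, and a convention comes with them: unless something else is named, an energy here is an electronic energy at ωB97M-V/def2-TZVP on geometries from B3LYP-D3(BJ)/def2-SVP in the gas phase, and a barrier is counted from the separated molecules. With the geometries kept as they are, the barrier in electronic energy above the separated molecules in the gas phase, always with the saddle point and the minima on both sides as optimised at B3LYP-D3(BJ)/def2-SVP, comes to 9.9 kcal/mol at B3LYP-D3(BJ)/def2-SVP, 13.4 kcal/mol at M06-2X/6-31G(d), 16.0 kcal/mol at M06-2X/def2-TZVP and 16.5 kcal/mol at ωB97M-V/def2-TZVP. On the climb, the blind forecast of 20.0 kcal/mol for the barrier in electronic energy above the separated molecules at ωB97M-V/def2-TZVP//B3LYP-D3(BJ)/def2-SVP in the gas phase was 3.5 kcal/mol too high. I set each level against the geometry's own. In electronic energy in the gas phase, the change from B3LYP-D3(BJ)/def2-SVP to M06-2X/6-31G(d)//B3LYP-D3(BJ)/def2-SVP raises the barrier, counted from the separated molecules, by 3.5 kcal/mol. With the other basis, in electronic energy in the gas phase, the change from B3LYP-D3(BJ)/def2-SVP to M06-2X/def2-TZVP//B3LYP-D3(BJ)/def2-SVP raises the barrier, counted from the separated molecules, by 6.1 kcal/mol. That leaves the two sides of the step. The blind forecast of -30.0 kcal/mol for the reaction energy in electronic energy between the separate, relaxed molecules of the two sides at ωB97M-V/def2-TZVP//B3LYP-D3(BJ)/def2-SVP in the gas phase was 9.5 kcal/mol too high.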